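What can a careful reader take from the drawing alone? Here it is: `Brc1ccc([C:1]#[N+:7][CH-:9][C:8](C2CC2)=[O:5])cc1>>Brc1ccc(-[c:1]2[o:5][c:8](C3CC3)[cH:9][n:7]2)cc1`. On the left, C1 carries the ring with the bromine and is triply bonded to N7, which bears a formal positive charge. N7 is joined to C9, a carbon with one hydrogen and a formal negative charge. C9 is joined to C8, and C8 carries the cyclopropyl group and a double bond to O5. On the right, C1 is bonded to both N7 and O5, and the cyclopropyl group is still on C8. The new bond is C1-O5. The product holds a five-membered ring with one oxygen and one nitrogen in it.

As drawn, from left to right, this step is a ring closure of a C-acyl nitrile ylide to an oxazole.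

How high is the saddle point between these two ends? In which kind of energy is that height counted, and how far does the number move when the kind changes? A height needs stated terms: unless the sentence names something else, read every energy as electronic energy at ωB97M-V/def2-TZVP on geometries from B3LYP-D3(BJ)/def2-SVP in the gas phase and every barrier as measured from the reactant at its lowest located minimum.

The bare climb comes out as a barrier of 0.6 kcal/mol at ωB97M-V/def2-TZVP//B3LYP-D3(BJ)/def2-SVP in the gas phase, in electronic energy, above the reactant at its lowest located minimum. What does the zero-point energy do to that figure? The calculation has a barrier of 0.5 kcal/mol at ωB97M-V/def2-TZVP//B3LYP-D3(BJ)/def2-SVP in the gas phase, in electronic energy with zero-point energy, above the reactant at its lowest located minimum. And on the functional behind the geometries? At B3LYP-D3(BJ)/def2-SVP in the gas phase, electronic energy with zero-point energy in place of electronic energy moves the barrier, counted from the reactant at its lowest located minimum, by 0.1 kcal/mol: the two values count as about the same.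

Enthalpy is the next kind to test, and its sign deserves a careful look: here stands a barrier of -0.1 kcal/mol at ωB97M-V/def2-TZVP//B3LYP-D3(BJ)/def2-SVP in the gas phase, in enthalpy, above the reactant at its lowest located minimum. And on the functional behind the geometries? At B3LYP-D3(BJ)/def2-SVP in the gas phase, enthalpy in place of electronic energy moves the barrier, counted from the reactant at its lowest located minimum, by 0.7 kcal/mol: the two values count as about the same.

What remains once free energy is taken, with every mode harmonic? The climb now comes out as a barrier of 2.0 kcal/mol at ωB97M-V/def2-TZVP//B3LYP-D3(BJ)/def2-SVP in the gas phase, in free energy (harmonic, 1 atm), above the reactant at its lowest located minimum. The same question goes to the other functional. At B3LYP-D3(BJ)/def2-SVP in the gas phase, free energy (harmonic, 1 atm) in place of electronic energy raises the barrier, counted from the reactant at its lowest located minimum, by 1.4 kcal/mol.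

A sceptic asks next how the softest vibrations are handled. The treatment of low modes after Grimme gives each vibration an entropy between that of a harmonic oscillator and that of a free rotor, closer to the rotor the softer the vibration, while zero-point energy and enthalpy stay harmonic. Treated that way, the saddle point stands at a barrier of 1.4 kcal/mol at ωB97M-V/def2-TZVP//B3LYP-D3(BJ)/def2-SVP in the gas phase, in free energy (low modes after Grimme, 1 atm), above the reactant at its lowest located minimum. At B3LYP-D3(BJ)/def2-SVP in the gas phase, free energy (low modes after Grimme, 1 atm) in place of electronic energy moves the barrier, counted from the reactant at its lowest located minimum, by 0.8 kcal/mol: the two values count as about the same.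

One choice is still open: the standard state. With the harmonic treatment, the change of standard state gives a barrier of 2.0 kcal/mol at ωB97M-V/def2-TZVP//B3LYP-D3(BJ)/def2-SVP in the gas phase, in free energy (harmonic, 1 M), above the reactant at its lowest located minimum. With the low modes after Grimme, it gives a barrier of 1.4 kcal/mol at ωB97M-V/def2-TZVP//B3LYP-D3(BJ)/def2-SVP in the gas phase, in free energy (low modes after Grimme, 1 M), above the reactant at its lowest located minimum.

Where does the step lead? The path ends with a -47.4 kcal/mol reaction energy at ωB97M-V/def2-TZVP//B3LYP-D3(BJ)/def2-SVP in the gas phase, in electronic energy, between the minima at the two ends of the path. The geometry functional finds a -39.1 kcal/mol reaction energy at B3LYP-D3(BJ)/def2-SVP in the gas phase, in electronic energy, between the minima at the two ends of the path.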